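The reactant `C=[C:9]=[N:2][C:8](C)(N)[O:1]C` can be read atom by atom. C8 is a saturated carbon with four different neighbours: a methyl group, an amino group, the methoxy oxygen O1 and the nitrogen N2. N2 is doubly bonded to C9, and C9 is in turn doubly bonded to a terminal methylene carbon, so that C9 is the middle atom of a cumulated unit. In the product `C=[C:9](/[N:2]=[C:8](\C)N)[O:1]C` the methoxy group stands on C9, which keeps its double bond to the methylene end.

Four bonds are involved. C9-O1 forms and C8-O1 breaks. C9-N2 drops to a single bond, and C8-N2 rises to a double bond. The atoms C8, N2, C9 and O1 make up a ring of four atoms at the transition state, with the oxygen passing from one carbon to the other across the nitrogen that links them.

From the structures alone a forecaster reasoned as follows. The forecaster argued that the lone pair of the amino nitrogen could push toward C8 as the bond to oxygen lengthens, and that this should support the positive charge left there. It reasoned that the middle carbon of the cumulated unit would be ready to accept the oxygen. The forecaster therefore expected the loosening at C8 to run ahead of the attachment at C9. It expected a profile in two stages over one saddle point, with the closing of the new bond as a distinct second stage. On the height, the forecaster thought that the four-centre geometry and the separation of charge would be costly, and that the assistance of the amino group should bring some relief. The forecaster judged that the release of energy would pull the saddle point toward the reactant while the cleavage would demand real stretching, so it expected a central transition state.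

Two conventions are needed for following the path: barriers are counted from the minimum at the reactant end of the path; unless something else is named they are given in electronic energy, in the gas phase, at B3LYP-D3(BJ)/def2-SVP, and bond orders are Wiberg bond orders in the IAO basis.

The place to look on the way up is the oxygen between its two carbons. The calculation gives that at 24% of the stretch of the path in which the bonds change the electronic energy at B3LYP-D3(BJ)/def2-SVP in the gas phase is 28.9 kcal/mol above the minimum at the reactant end of the path, with C9-O1 at 2.03 Å (bond order 0.18), C8-O1 at 1.69 Å (0.65). The next thing to ask is where the top lies, and the calculation finds that the transition state comes at 41% of the stretch of the path in which the bonds change. On that matter, the blind forecast that the transition state would be central holds: judged by how far the bond changes have come, the transition state is central.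

What does the climb cost? The path itself yields a barrier of 34.2 kcal/mol in electronic energy above the minimum at the reactant end of the path at B3LYP-D3(BJ)/def2-SVP in the gas phase. Single-point energies on the same geometries yield a barrier of 36.8 kcal/mol in electronic energy above the minimum at the reactant end of the path at ωB97M-V/def2-TZVP//B3LYP-D3(BJ)/def2-SVP in the gas phase. On the height, the blind forecast of 27.0 kcal/mol for the barrier in electronic energy above the minimum at the reactant end of the path at B3LYP-D3(BJ)/def2-SVP in the gas phase came out 7.2 kcal/mol too low.

Beyond the top the same two distances from oxygen are again what to watch. The calculation gives that at 50% of the stretch of the path in which the bonds change the electronic energy at B3LYP-D3(BJ)/def2-SVP in the gas phase is 32.4 kcal/mol above the minimum at the reactant end of the path, with C9-O1 at 1.75 Å (bond order 0.57), C8-O1 at 1.89 Å (0.37).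

How do the two bonds to oxygen share the stretch? According to the calculation, C8-O1 reaches half of its change at 42% of the stretch of the path in which the bonds change, and C9-O1 reaches half of its change at 47% of that stretch. On the sequence, the blind forecast that C8-O1 would change before C9-O1 along the path stays open: the calculation does not settle it. On the form of the profile, the forecast that the path would run in two stages does not hold: the path runs in one stage.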